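`c1ccc(O[C:7](/[CH:1]=[CH:8]\[CH:6]=[CH2:5])=[CH2:3])cc1>>c1ccc(O[C:7]2=[CH:1][CH:8]=[CH:6][CH2:5][CH2:3]2)cc1`

`c1cc([C:7](/[CH:1]=[CH:8]\[CH:6]=[CH2:5])=[CH2:3])ccn1>>c1cc([C:7]2=[CH:1][CH:8]=[CH:6][CH2:5][CH2:3]2)ccn1`

The two reactions drawn here belong to one class: read from left to right, each is a 6 pi electrocyclic ring closure.

What stays the same in the phenoxy member and the 4-pyridyl member is the carbon backbone: a hexatriene, six carbons in a chain running C3, C7, C1, C8, C6, C5, with double bonds at C7-C3, C8-C1 and C5-C6. The middle double bond, C8-C1, is drawn cis, with C7 and C6 on the same side of it, and the chain ends, C3 and C5, are both plain methylene carbons. In both reactions one new bond forms, C5-C3, and it closes the ring. No bond breaks outright; the double bonds shift along the chain. C7-C3, C8-C1 and C5-C6 each drop to a single bond, and C1-C7 and C6-C8 each rise to a double bond.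

The one thing changed is the group on C7. In the phenoxy member, a phenyl ring is held through an oxygen atom, and that oxygen is bonded to C7. In the 4-pyridyl member, a pyridine ring is joined straight to C7 through the ring carbon opposite the nitrogen. C7 keeps the same three neighbours, and it stands right next to C3, one end of the new bond.

Each product is a cyclohexadiene with its two double bonds conjugated. The group stays on C7, now a ring carbon double-bonded to C1, and C3 and C5 are the two methylene carbons of the ring.

Which barrier is the lower is said only for gaps over 1.0 kcal/mol; one set of geometries, from the gas phase, serves both media; either member's barrier starts from the reactant at its lowest located minimum; every barrier below is an electronic energy at B3LYP-D3(BJ)/def2-SVP.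

In the gas phase the barrier is 26.9 kcal/mol for the phenoxy member and 23.9 kcal/mol for the 4-pyridyl member: the 4-pyridyl member has the lower one, by 3.0 kcal/mol.

In a conductor-like polarizable continuum model of toluene one finds a barrier of 26.8 kcal/mol for the phenoxy member and of 23.7 kcal/mol for the 4-pyridyl member; between the two lies a gap of 3.1 kcal/mol, the 4-pyridyl member being the lower.

Going from the gas phase to the conductor-like model of toluene, the barrier of the phenoxy member moves by -0.1 kcal/mol, that of the 4-pyridyl member by -0.2 kcal/mol; the 4-pyridyl member's barrier less the phenoxy member's makes a gap of -3.0 kcal/mol before the change and of -3.1 kcal/mol after, a move of 0.1 kcal/mol.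

For the 108 pairs counted in this class, which 88 reactions make up, the same change of medium moves a barrier by 0.1 kcal/mol in the median and a pair's gap by 0.1 kcal/mol, sizes without sign; eight of ten gaps move by 0.3 kcal/mol or less; among the 74 pairs with a called gap in the gas phase the order is the same in the conductor-like model of toluene for 70, the other way round for none and too close to call for 4; the count holds this pair too.

With a further pair of the class in view, the gap in the conductor-like model of toluene is usually found within 0.3 kcal/mol of the gap in the gas phase; against a gap's 0.1 kcal/mol, a barrier's own median move is 0.1 kcal/mol: no more; none of these numbers says how accurate the continuum model is.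

This pair's gap moves by 0.1 kcal/mol, within the 0.3 kcal/mol that eight of ten keep; the 4-pyridyl member has the lower barrier in the gas phase and in the conductor-like model of toluene alike: the order holds.

How often such an estimate holds was counted on some computed cases of the class; for further cases it may hold less often.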